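Notes to self on the amide plus propene addition. The forecaster could see the two drawn molecules, the product, the bonds that change, and the method and medium. It saw no energy, no geometry and no bond order. The labelled reaction is `C[C:8](=[O:1])[NH2:7].C[CH:6]=[CH2:3]>>[H]/[N:7]=[C:8](/C)[O:1][CH2:3][CH2:6]C`. For naming, partner A is `C[C:8]([NH2:7])=[O:1]`, which bears O1, H7, N7 and C8, and partner B is `[CH2:3]=[CH:6]C`, which bears C3 and C6.

Reading the drawing: N7-H7 breaks, C6-H7 forms and O1-C3 forms. In the drawn structures C8-N7 rises to a double bond, while C8-O1 drops to a single bond and C6-C3 drops to a single bond. The reacting atoms H7, N7, C8, O1, C3 and C6 make a ring of six atoms at the saddle point.

Now the forecast. The forecaster pictured a cyclic hand-over of hydrogen and oxygen from the amide to the alkene. It reasoned that the barrier would be raised because the alkene should have to distort strongly. It also argued that a strong bond from nitrogen to hydrogen would have to be broken, and that charge separation in the ring would find poor stabilisation without a surrounding medium. The two methyl groups were thought to help only slightly. For the geometry the forecaster expected the moving hydrogen to sit roughly midway between its two neighbours, with the old bond stretched and the new bond to carbon still the longer of the two. The forecaster judged the energy change of the step to be close to zero and the ring to be evenly advanced, so it expected a central transition state.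

On to the calculation, geometry to begin with. The optimised saddle point has a single imaginary frequency of 1094i cm-1. The bond that hydrogen is making comes out as C6-H7 measuring 1.31 Å at the transition state, against C6-H7 measuring 1.10 Å at the product end of the path. The blind forecast of 1.45 Å for C6-H7 at the transition state was 0.14 Å too long, which counts as a hit. The bond being given up shows N7-H7 measuring 1.43 Å, starting from N7-H7 measuring 1.01 Å at the reactant end of the path. For this second length, the blind forecast of 1.30 Å for N7-H7 at the transition state was 0.13 Å too short, which counts as a hit. The guess that the new bond to carbon would still be the longer of the two did not hold, however: it is the shorter. The oxygen end of the ring has O1-C3 measuring 2.08 Å.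

How high is the saddle point? Convention for the energies: the level is ωB97M-V/def2-TZVP//B3LYP-D3(BJ)/def2-SVP in the gas phase and the energies are given in electronic energy, unless something else is named; a barrier is counted from the separated molecules. At the level of the geometry the calculation gives a barrier in electronic energy above the separated molecules at B3LYP-D3(BJ)/def2-SVP in the gas phase that comes to 46.7 kcal/mol. Splitting that number up, the electronic distortion energy of partner A at B3LYP-D3(BJ)/def2-SVP in the gas phase, 63.0 kcal/mol, is larger than that of partner B, 12.4 kcal/mol. Set against these costs is an electronic interaction energy of -28.8 kcal/mol between the two distorted partners at the transition state at B3LYP-D3(BJ)/def2-SVP in the gas phase. The refined single point yields a barrier in electronic energy above the separated molecules at ωB97M-V/def2-TZVP//B3LYP-D3(BJ)/def2-SVP in the gas phase that comes to 52.7 kcal/mol. On the height, then, the blind forecast of 45.0 kcal/mol for the barrier in electronic energy above the separated molecules at ωB97M-V/def2-TZVP//B3LYP-D3(BJ)/def2-SVP in the gas phase was 7.7 kcal/mol too low.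

Where along the path does the saddle point sit? A note on definitions: the charges are IAO charges and the bond orders are of Wiberg's kind, in the IAO basis, at B3LYP-D3(BJ)/def2-SVP. Bond by bond, N7-H7 has covered 62% of the way to its product bond order at the transition state, and C6-H7 has covered 54% of the way to its product bond order. For the oxygen contact, O1-C3 has covered 37% of the way to its product bond order. Averaging, on average the three forming and breaking bonds stand at 51% of their change in bond order. As to position, the blind forecast that the transition state would be central holds: this is a central transition state.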